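`N#CCC/[C:3]([CH2:8]CC#N)=[O+:4]/[O-:9]`

In the reactant, C3 carries a cyanoethyl group and the methylene carbon C8, and it is double-bonded to O4, which bears a formal positive charge. O4 is joined in turn to the end oxygen O9, which bears a formal negative charge. C8 holds two hydrogens, one of them named H8, and a cyanomethyl group. Both side chains end in a cyano group: two methylene carbons separate C3 from the nitrile carbon of its chain, and one separates C8 from the nitrile carbon of its chain. The reaction as drawn is `N#CCC/[C:3]([CH2:8]CC#N)=[O+:4]/[O-:9]>>N#CCC/[C:3](=[CH:8]\CC#N)[O:4][OH:9]`. The step drawn here, read from left to right, is a 1,4-shift of a hydrogen from the syn alkyl group of a carbonyl oxide to its end oxygen. The hydrogen in question is H8, and the alkyl group that gives it up is the one joined to C3 through C8. H8-C8 breaks and H8-O9 forms. C8-C3 rises to a double bond, and C3-O4 drops to a single bond. The product, `N#CC/[CH:8]=[C:3](\CCC#N)[O:4][OH:9]`, is a vinyl hydroperoxide with no formal charges, and C8 now bears one hydrogen. Counted from the reactant at its lowest located minimum: electronic energies, gas phase, geometries from B3LYP-D3(BJ)/def2-SVP throughout. Between B3LYP/def2-SVP and B3LYP-D3(BJ)/def2-SVP this step's barrier moves by -1.1 kcal/mol: from 17.1 kcal/mol to 16.0 kcal/mol. The class's own record, 52 steps computed alike: a median move of +0.2 kcal/mol, eight of ten from -0.6 kcal/mol to +1.9 kcal/mol: this step lies under the lower end of that span. The class's median move is small, +0.2 kcal/mol, so it is the allowance that counts; what carries over to a next step computed alike is the barrier at B3LYP/def2-SVP plus the class's median, with an allowance of 1.7 kcal/mol, as an estimate of the barrier at B3LYP-D3(BJ)/def2-SVP: the sum lay that near in eight of ten or more of the steps counted. Taken as it is, this step's barrier at B3LYP/def2-SVP misses the one at B3LYP-D3(BJ)/def2-SVP by 1.1 kcal/mol; the sum with the median, 17.3 kcal/mol, is 1.3 kcal/mol off, within the allowance; for this one step adding the median widens the miss; the allowance is the longer of the span's two sides from the median, so a step beyond the end nearer the median can still lie within the allowance. This step is itself among the 52 steps counted.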